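For the step `C/[N+:6]([O-:9])=[CH:8]/c1ccccc1Cl.FC(F)(F)[C:4]#[CH:3]>>C[N:6]1[O:9][C:4](C(F)(F)F)=[CH:3][C@H:8]1c1ccccc1Cl`, what changes between the structures, what barrier do two kinds of calculation give, and where does that barrier stand among the steps of its class? As drawn, from left to right, this step is a 1,3-dipolar cycloaddition of a nitrone to an alkyne. In the nitrone, N6 bears a methyl group and a formal positive charge, and O9 is bonded to N6 alone and bears a formal negative charge. C8 bears one hydrogen and an ortho-chlorophenyl group, with the chlorine on the ring carbon next to the one bonded to C8. N6 and C8 are joined by a double bond. The alkyne has its triple bond between C3 and C4, with one hydrogen on the terminal carbon C3 and a trifluoromethyl group on C4. The nitrone reacts through its ends O9 and C8, with N6 between them, and the alkyne reacts through C3 and C4.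

Two bonds form between the molecules. C8-C3 forms, joining the aryl-bearing carbon of the nitrone to the hydrogen-bearing carbon of the alkyne. O9-C4 forms, joining the oxygen to the carbon that holds the trifluoromethyl group. C8-N6 drops to a single bond, and C3-C4 drops from a triple to a double bond. N6-O9 is drawn as a single bond on both sides of the arrow.

The product has a five-membered ring of N6, O9, C4, C3 and C8, and it carries no formal charge. C8 is now a stereocentre, and C4 now bears O9 beside its trifluoromethyl group.

Counted from the separated molecules: electronic energies, gas phase, geometries from B3LYP-D3(BJ)/def2-SVP throughout. This step's barrier is 14.4 kcal/mol at B3LYP/def2-SVP and 6.1 kcal/mol at B3LYP-D3(BJ)/def2-SVP: it moves by -8.3 kcal/mol. The 194 steps of its class computed alike show -7.7 kcal/mol in the median for that change, eight of ten between -9.1 kcal/mol and -6.1 kcal/mol: this step lies inside that span. In eight of ten or more of these steps the class's median, added to the barrier at B3LYP/def2-SVP, gave the barrier at B3LYP-D3(BJ)/def2-SVP to within 1.6 kcal/mol: on a next step of the class computed alike allow for that much. This step's own sum, 6.7 kcal/mol, misses its barrier at B3LYP-D3(BJ)/def2-SVP by 0.6 kcal/mol: within the allowance.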